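`CC(C)[C@@H:1](C)[CH2:6][O:4][CH:2]=[O:3]`

C1 carries a methyl group, an isopropyl group and H1, and it is bonded to the methylene carbon C6. C6 bears O4 of a formate group, in which O4 is joined to the formyl carbon C2 and C2 is double-bonded to O3. The step is drawn as `CC(C)[C@@H:1](C)[CH2:6][O:4][CH:2]=[O:3]>>CC(C)[C:1](C)=[CH2:6].[O:4]=[CH:2][OH:3]`. As drawn, from left to right, this step is an ester pyrolysis (syn elimination of an acid from a carboxylic or carbonic ester). The left side is one molecule, the formate ester `CC(C)[C@@H:1](C)[CH2:6][O:4][CH:2]=[O:3]`. The right side holds two molecules: the alkene `[CH2:6]=[C:1](C)C(C)C` and formic acid, `[O:4]=[CH:2][OH:3]`. H1 passes from C1 to O3: the H1-O3 bond is new and the H1-C1 bond is gone. C6-O4 breaks, which parts the carbon chain from the formate group. C1-C6 rises to a double bond, with C6 as a methylene end. O4-C2 rises to a double bond, and C2-O3 drops to a single bond. C1 is a stereocentre on the left and is none on the right, where it is an alkene carbon. The geometries come from B3LYP-D3(BJ)/def2-SVP and stay the same at both levels; by reaction energy is meant the difference between the separate, relaxed molecules of the two sides; electronic energies in the gas phase are used throughout. For this step the calculation gives a reaction energy of 18.1 kcal/mol at B3LYP-D3(BJ)/def2-SVP and of 15.1 kcal/mol at ωB97M-V/def2-TZVP, a shift of -3.0 kcal/mol. For this class (220 counted steps), the same change of level shifts the reaction energy by -2.0 kcal/mol in the median, by -3.3 kcal/mol to -0.9 kcal/mol in eight of ten; this step is among those counted and lies inside that span. With a further step of this class in hand, take 2.0 kcal/mol off its reaction energy at B3LYP-D3(BJ)/def2-SVP to estimate the one at ωB97M-V/def2-TZVP, with a margin of 1.3 kcal/mol, as far as that span reaches from the median; the margin is on the shift between the two levels alone, not on how accurate either level is. On this step: 18.1 kcal/mol less 2.0 kcal/mol gives 16.1 kcal/mol; the value computed at ωB97M-V/def2-TZVP is 15.1 kcal/mol, 1.0 kcal/mol away, inside the margin.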